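On the left of `Cl[C:5]1=[CH:2][CH:8]=[CH:7]C1.O=C1C=CC(=O)[CH:9]=[C:6]1Br>>O=C1C=CC(=O)[C@H:9]2[C@@H:7]3C[C@@:5](Cl)([CH:2]=[CH:8]3)[C@@:6]12Br`, a chlorine sits on C5 and a bromine sits on C6. C5 is one end of a diene in a five-membered ring, and C7, the other end, carries a hydrogen. A methylene group links C5 and C7. C6 and C9 belong to a six-membered ring with two carbonyl groups, and each of the two stands next to a carbonyl carbon.

The step drawn here, read from left to right, is a Diels-Alder reaction.

Which bonds change? Two bonds form, C5-C6 and C7-C9. C2-C8 rises to a double bond, while C5-C2, C8-C7 and C6-C9 each drop to a single bond. The reacting atoms form a ring of six atoms at the transition state, which is endo.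

What might the structures promise? The forecaster reasoned that the two carbonyl groups and the bromine should strongly activate the alkene between C6 and C9. It reasoned that C5-C6 would cost extra, since it joins two halogen-bearing carbons that both become quaternary. The forecaster thought the chlorine would slightly deplete the diene. The forecaster expected a barrier somewhat above that of the unsubstituted pair. The forecaster expected a clearly favourable reaction energy, since two pi bonds would be traded for two new single bonds. It also expected the two quaternary centres and the lost conjugation of the quinone to temper that release of energy.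

How high is the barrier? Here the level is ωB97M-V/def2-TZVP//B3LYP-D3(BJ)/def2-SVP in the gas phase, energies are told in electronic energy and a barrier is measured from the separated molecules, save where something else is named. The calculation arrives at a 10.4 kcal/mol barrier in electronic energy above the separated molecules at ωB97M-V/def2-TZVP//B3LYP-D3(BJ)/def2-SVP in the gas phase. The blind forecast of 16.0 kcal/mol for the barrier in electronic energy above the separated molecules at ωB97M-V/def2-TZVP//B3LYP-D3(BJ)/def2-SVP in the gas phase turned out 5.6 kcal/mol too high.

Does that figure survive a change in the kind of energy? Zero-point energy brings an 11.9 kcal/mol barrier in electronic energy with zero-point energy above the separated molecules at ωB97M-V/def2-TZVP//B3LYP-D3(BJ)/def2-SVP in the gas phase. Enthalpy brings an 11.4 kcal/mol barrier in enthalpy above the separated molecules at ωB97M-V/def2-TZVP//B3LYP-D3(BJ)/def2-SVP in the gas phase.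

The free energy of activation is the free-energy difference between the saddle point and the separated molecules, and so it carries both enthalpy and entropy. Here the saddle point stands at a 26.1 kcal/mol barrier in free energy (harmonic, 1 atm) above the separated molecules at ωB97M-V/def2-TZVP//B3LYP-D3(BJ)/def2-SVP in the gas phase. With the low modes after Grimme, the figure is a 26.5 kcal/mol barrier in free energy (low modes after Grimme, 1 atm) above the separated molecules at ωB97M-V/def2-TZVP//B3LYP-D3(BJ)/def2-SVP in the gas phase. The other standard state gives a 24.2 kcal/mol barrier in free energy (harmonic, 1 M) above the separated molecules at ωB97M-V/def2-TZVP//B3LYP-D3(BJ)/def2-SVP in the gas phase. Both changes at once give a 24.6 kcal/mol barrier in free energy (low modes after Grimme, 1 M) above the separated molecules at ωB97M-V/def2-TZVP//B3LYP-D3(BJ)/def2-SVP in the gas phase.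

What do other levels make of the same geometries? Keeping the structures of the saddle point and of the minima on both sides as B3LYP-D3(BJ)/def2-SVP gave them, the barrier in electronic energy above the separated molecules in the gas phase is 4.2 kcal/mol at B3LYP-D3(BJ)/def2-SVP, 7.7 kcal/mol at M06-2X/6-31G(d), 10.8 kcal/mol at M06-2X/def2-TZVP, 9.0 kcal/mol at ωB97X-D/def2-SVP and 10.4 kcal/mol at ωB97M-V/def2-TZVP. Measured against the level of the geometries, in electronic energy in the gas phase, the change from B3LYP-D3(BJ)/def2-SVP to M06-2X/6-31G(d)//B3LYP-D3(BJ)/def2-SVP raises the barrier, counted from the separated molecules, by 3.5 kcal/mol. Likewise, in electronic energy in the gas phase, the change from B3LYP-D3(BJ)/def2-SVP to M06-2X/def2-TZVP//B3LYP-D3(BJ)/def2-SVP raises the barrier, counted from the separated molecules, by 6.6 kcal/mol. In the same way, in electronic energy in the gas phase, the change from B3LYP-D3(BJ)/def2-SVP to ωB97X-D/def2-SVP//B3LYP-D3(BJ)/def2-SVP raises the barrier, counted from the separated molecules, by 4.8 kcal/mol.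

Where does the step lead? The path ends with a reaction energy that comes to -19.9 kcal/mol in electronic energy between the minima at the two ends of the path at ωB97M-V/def2-TZVP//B3LYP-D3(BJ)/def2-SVP in the gas phase. Beside it stands a reaction energy that comes to -12.3 kcal/mol in electronic energy between the minima at the two ends of the path at B3LYP-D3(BJ)/def2-SVP in the gas phase. The step also has a reaction energy that comes to -27.4 kcal/mol in electronic energy between the separate, relaxed molecules of the two sides at ωB97M-V/def2-TZVP//B3LYP-D3(BJ)/def2-SVP in the gas phase. The blind forecast of -22.0 kcal/mol for the reaction energy in electronic energy between the separate, relaxed molecules of the two sides at ωB97M-V/def2-TZVP//B3LYP-D3(BJ)/def2-SVP in the gas phase turned out 5.4 kcal/mol too high.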